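What does the step `C[CH:1]=[C:8]=O.CC(C)[C:3](C)=[C:4]=O>>CC(C)[C@:3]1(C)[C:8](=O)[C@@H:1](C)[C:4]1=O` do to its two molecules, bond by bond?

Start with the groups on the reacting atoms. In the ketene `C[CH:1]=[C:8]=O`, C1 holds a methyl group and one hydrogen and is double-bonded to C8, which holds an oxygen. In the ketene `CC(C)[C:3](C)=[C:4]=O`, C3 holds a methyl group and an isopropyl group, with no hydrogen, and is double-bonded to C4, which holds the second oxygen.

The step drawn here, read from left to right, is a [2+2] cycloaddition of two ketenes to a cyclobutane-1,3-dione.

Two bonds form, each joining the carbonyl carbon of one ketene to the substituted end carbon of the other: C1-C4 forms between C4 and the hydrogen-bearing carbon, and C8-C3 forms between C8 and the carbon with the isopropyl group. C1-C8 drops to a single bond, and C3-C4 drops to a single bond. In the product `CC(C)[C@:3]1(C)[C:8](=O)[C@@H:1](C)[C:4]1=O`, C8 and C4 are ketone carbons, each bonded to both C1 and C3. C1 now has four single bonds, one of them to hydrogen, and C3 has four single bonds to carbon. The drawing gives C1 and C3 a defined configuration.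

No structure was relaxed in a solvent model: each such model acts on the gas-phase geometries as they are; barriers are told in electronic energy, at B3LYP-D3(BJ)/def2-SVP; each barrier stands above the separated molecules. In the gas phase this step's barrier is 17.6 kcal/mol; in a conductor-like polarizable continuum model of acetonitrile it is 11.3 kcal/mol; that makes a shift of -6.3 kcal/mol. Looking at all 45 counted steps of this class, the median shift of the barrier is -4.7 kcal/mol; eight of ten lie between -6.5 kcal/mol and -3.3 kcal/mol; this step, itself counted, lies within that span. Where a further step of this class comes in, the estimate of the barrier in the conductor-like model of acetonitrile is the value in the gas phase less 4.7 kcal/mol; that estimate has a margin of 1.8 kcal/mol (so far does the span reach from its median); the margin is on the shift alone, not on how true the continuum model is. For the step at hand, 17.6 kcal/mol less 4.7 kcal/mol gives 12.9 kcal/mol; the calculation in the conductor-like model of acetonitrile gives 11.3 kcal/mol; the gap, 1.6 kcal/mol, lies inside the margin; had nothing been taken off, 6.3 kcal/mol would lie between the two.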